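The ring in which the bonds change at the saddle point has five atoms, and the reaction as drawn names them: `[N-:4]=[N+:6]=[O:3].CCC[CH:2]=[CH2:1]>>CCC[C@H:2]1[N:4]=[N:6][O:3][CH2:1]1`. O3, N6 and N4 come from `[N-:4]=[N+:6]=[O:3]`, a chain of three atoms with its formal charges on N4 and N6. C1 and C2 come from `[CH2:1]=[CH:2]CCC`, where they are the two carbons of the double bond. C1 is the methylene end and C2 carries the propyl chain, which stays outside the ring.

Which bonds must change to close that ring? O3-C1 forms and N4-C2 forms, joining the two ends of the three-atom chain to the two carbons of the double bond. O3-N6 drops to a single bond, and C1-C2 drops to a single bond. The drawn product is `CCC[C@@H]1CON=N1`. The step drawn here, read from left to right, is a 1,3-dipolar cycloaddition of nitrous oxide to an alkene.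

On which structures do the energies stand? The saddle point and the minima on both sides were optimised at B3LYP-D3(BJ)/def2-SVP. Each other level named below is a single point on those geometries.

How high is the barrier at the level of the geometries? Unless something else is named, barriers are counted from the separated molecules and given in electronic energy, in the gas phase, at B3LYP-D3(BJ)/def2-SVP. Passing the saddle point costs a barrier of 23.6 kcal/mol in electronic energy above the separated molecules at B3LYP-D3(BJ)/def2-SVP in the gas phase.

What do the two other levels give for the same saddle point? The calculation arrives at a barrier of 28.8 kcal/mol in electronic energy above the separated molecules at ωB97M-V/def2-TZVP//B3LYP-D3(BJ)/def2-SVP in the gas phase. The remaining single point yields a barrier of 31.3 kcal/mol in electronic energy above the separated molecules at ωB97X-D/def2-TZVP//B3LYP-D3(BJ)/def2-SVP in the gas phase.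

What energy separates the two sides of the step? The drawn reaction carries a -8.3 kcal/mol reaction energy in electronic energy between the separate, relaxed molecules of the two sides at B3LYP-D3(BJ)/def2-SVP in the gas phase. The next single point brings a -12.6 kcal/mol reaction energy in electronic energy between the separate, relaxed molecules of the two sides at ωB97M-V/def2-TZVP//B3LYP-D3(BJ)/def2-SVP in the gas phase. The remaining one comes out with a -8.8 kcal/mol reaction energy in electronic energy between the separate, relaxed molecules of the two sides at ωB97X-D/def2-TZVP//B3LYP-D3(BJ)/def2-SVP in the gas phase.

How far, then, does each barrier stand from the one at the level of the geometries? With B3LYP-D3(BJ)/def2-SVP as the reference, ωB97M-V/def2-TZVP//B3LYP-D3(BJ)/def2-SVP gives a barrier, counted from the separated molecules, that is 5.2 kcal/mol higher, in electronic energy in the gas phase. With B3LYP-D3(BJ)/def2-SVP as the reference, ωB97X-D/def2-TZVP//B3LYP-D3(BJ)/def2-SVP gives a barrier, counted from the separated molecules, that is 7.7 kcal/mol higher, in electronic energy in the gas phase.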